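`[CH:1]#[N+:8][S-:3].C[C:5](C)=[CH:4]c1c(F)c(F)c(F)c(F)c1F`

The first molecule is a chain of three heavy atoms. C1 carries one hydrogen and a triple bond to N8. N8 bears a positive formal charge, and S3, bonded to N8, bears a negative one. The second molecule is an alkene with a double bond between C5 and C4. C5 carries two methyl groups. C4 carries one hydrogen and a pentafluorophenyl ring. The step as drawn runs `[CH:1]#[N+:8][S-:3].C[C:5](C)=[CH:4]c1c(F)c(F)c(F)c(F)c1F>>C[C:5]1(C)[CH:1]=[N:8][S:3][C@@H:4]1c1c(F)c(F)c(F)c(F)c1F`.

As drawn, from left to right, this step is a 1,3-dipolar cycloaddition of a nitrile sulfide to an alkene.

Two bonds form, C1-C5 and S3-C4. The carbon end of the chain meets the carbon with the two methyl groups, and the sulfur end meets the carbon with the pentafluorophenyl ring. C5-C4 drops to a single bond. C1-N8 is drawn triple on the left and double on the right. The product holds a five-membered ring. Going round it, the atoms are C5, C1, N8, S3 and C4, and then C5 again. In that ring N8 and S3 carry no formal charge, C1 and C4 each keep their hydrogen, and C4 is drawn as a stereocentre.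

Barriers are counted from the complex of the two partners; unless something else is named they are given in electronic energy, in the gas phase, at B3LYP-D3(BJ)/def2-SVP. Bond orders are Wiberg bond orders in the IAO basis.

Where on the path does the transition state lie? The transition state lies at 25% of the stretch of the path in which the bonds change. Judged by how far the bond changes have come, the transition state is early.

Which lengths and bond orders do C1-C5 and S3-C4 have at that place? At 25% of the stretch of the path in which the bonds change the electronic energy at B3LYP-D3(BJ)/def2-SVP in the gas phase is 13.1 kcal/mol above the complex of the two partners, with C1-C5 at 2.19 Å (bond order 0.29), S3-C4 at 2.89 Å (0.21).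

How high is the barrier? The calculation finds a 13.1 kcal/mol barrier in electronic energy above the complex of the two partners at B3LYP-D3(BJ)/def2-SVP in the gas phase. Beside it stands a 17.4 kcal/mol barrier in electronic energy above the complex of the two partners at ωB97M-V/def2-TZVP//B3LYP-D3(BJ)/def2-SVP in the gas phase. Along the path the bonds change in one stage.

C4 carries the pentafluorophenyl ring, and S3 is the atom that bonds to it. Where do C1-C5 and S3-C4 stand further along the path? At 99% of the stretch of the path in which the bonds change the electronic energy at B3LYP-D3(BJ)/def2-SVP in the gas phase is 26.0 kcal/mol below the complex of the two partners, with C1-C5 at 1.53 Å (bond order 0.96), S3-C4 at 2.10 Å (0.84).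

At 99% of that stretch the path is not yet at its end: the energy there lies 8.4 kcal/mol above the minimum at the product end of the path. The calculation gives a reaction energy in electronic energy between the minima at the two ends of the path at B3LYP-D3(BJ)/def2-SVP in the gas phase that comes to -34.4 kcal/mol. B3LYP-D3(BJ)/def2-SVP puts this step's reaction energy too high: on the same geometries ωB97M-V/def2-TZVP gives -43.3 kcal/mol.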